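`CC(=O)[CH:5]=[N+:3]=[N-:6].CC/[CH:7]=[CH:8]/C=O`

An acetyl group sits on C5 of the diazo compound, a carbon that also carries one hydrogen and the nitrogen chain N3-N6; on the alkene, a formyl group sits on C8 and an ethyl group on C7, and each of these two carbons carries one hydrogen as well: `CC(=O)[CH:5]=[N+:3]=[N-:6].CC/[CH:7]=[CH:8]/C=O>>CC[C@H:7]1[N:6]=[N:3][C@@H:5](C(C)=O)[C@@H:8]1C=O`. As drawn, from left to right, this step is a 1,3-dipolar cycloaddition of a diazo compound to an alkene. In the diazo compound C5 is doubly bonded to N3, and N3 is doubly bonded to the terminal atom N6; as drawn, N3 carries the formal positive charge and N6 the formal negative charge. The carbonyl carbon of the acetyl group is bonded directly to C5. In the alkene the double bond C8-C7 is drawn trans, with the ethyl group and the formyl group on opposite sides of it, and the carbonyl carbon of the formyl group is bonded directly to C8. Two bonds form, and each joins one molecule to the other: C5-C8 links the acetyl-bearing carbon to the formyl-bearing carbon, and N6-C7 links the terminal nitrogen to the ethyl-bearing carbon. C5-N3 drops to a single bond, and C8-C7 drops to a single bond. N3-N6 is drawn as a double bond on both sides of the arrow. The product is a neutral five-membered ring of C5, N3, N6, C7 and C8, in which C5 bears the acetyl group, C8 the formyl group and C7 the ethyl group, each with one hydrogen; all three carbons are drawn as stereocentres of defined configuration. On geometries from B3LYP-D3(BJ)/def2-SVP throughout: electronic energies in the gas phase, with barriers from the separated molecules. Between B3LYP-D3(BJ)/def2-SVP and ωB97M-V/def2-TZVP this step's barrier moves by +4.8 kcal/mol: from 13.4 kcal/mol to 18.2 kcal/mol. Of its class 633 steps are computed alike: for them that move has a median of +4.0 kcal/mol, and eight of ten lie between +3.2 kcal/mol and +5.8 kcal/mol: this step lies inside that span. What to allow for on a next step of this class computed alike: 1.8 kcal/mol around the barrier at B3LYP-D3(BJ)/def2-SVP with the class's median added, as in eight of ten or more of these steps. Tried on this step: 17.4 kcal/mol expected, 18.2 kcal/mol found at ωB97M-V/def2-TZVP: off by 0.8 kcal/mol, inside the allowance.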